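`C/[CH:4]=[CH:5]/[CH2:9][CH2:2]/[CH:7]=[CH:6]/C(F)F>>C[C@@H:4]([CH:5]=[CH2:9])[C@@H:6](C(F)F)[CH:7]=[CH2:2]`

`C/[CH:4]=[CH:5]/[CH2:9][CH2:2]/[CH:7]=[CH:6]/C(N)=O>>C[C@@H:4]([CH:5]=[CH2:9])[C@@H:6](C(N)=O)[CH:7]=[CH2:2]`

Read from left to right, both reactions drawn here are of one class: each is a Cope rearrangement.

Same in both: an open chain with a methyl group on C4, a double bond C4-C5, two methylene carbons, C9 and C2, joined by a single bond, and a second double bond C7-C6. So the reacting atoms run C4, C5, C9, C2, C7, C6, a chain of six carbons with a double bond at each end. Bond changes, told once for both members: C4-C6 forms between the two outer carbons of that chain, and C9-C2 in its middle breaks. C5-C9 rises to a double bond, and so does C2-C7. C4-C5 drops to a single bond, and so does C7-C6.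

The one thing that changes is the group on C6. The difluoromethyl member has a carbon with two fluorines and one hydrogen there; the carbamoyl member has a carbonyl carbon bearing an amino group. Note the position: this group sits directly on C6, an atom that gains a bond, and none of its own bonds is among those drawn as changing. Each product is again an open-chain diene. C4 and C6 are now neighbouring stereocentres, each with a vinyl group; C4 keeps the methyl group, and C6 keeps the difluoromethyl or carbamoyl group.

The level and the medium stay the same throughout: B3LYP-D3(BJ)/def2-SVP, in the gas phase; no lower barrier is named where the two lie within 1.0 kcal/mol; both kinds of energy are computed on one set of geometries, optimised at B3LYP-D3(BJ)/def2-SVP, with the harmonic frequencies from there; for either member a barrier is the height above the reactant at its lowest located minimum; 298.15 K and 1 atm, ideal gas, are the conditions of the free energies. The difluoromethyl member comes to a barrier of 33.2 kcal/mol in electronic energy, the carbamoyl member to one of 32.1 kcal/mol; the gap is 1.1 kcal/mol, and the lower barrier is the carbamoyl member's. The difluoromethyl member's barrier stands at 33.9 kcal/mol and the carbamoyl member's at 33.5 kcal/mol in free energy: the two lie 0.4 kcal/mol apart, too close to call. With the change of the kind of energy the difluoromethyl member's barrier moves by +0.7 kcal/mol and the carbamoyl member's by +1.4 kcal/mol; the gap, the carbamoyl member's barrier less the difluoromethyl member's, goes from -1.1 kcal/mol to -0.4 kcal/mol: a move of 0.7 kcal/mol. Across 249 counted pairs of 192 reactions in this class, the same change of the kind of energy moves a barrier by 0.7 kcal/mol in the median and a pair's gap by 0.4 kcal/mol, sizes without sign; eight of ten gaps move by 0.7 kcal/mol or less; among the 150 pairs with a called gap in electronic energy the order is the same in free energy for 139, the other way round for none and too close to call for 11; the count takes in this pair too. Where a further pair of the class comes in, the gap in electronic energy stands for the gap in free energy, give or take 0.7 kcal/mol in eight cases of ten; against a gap's 0.4 kcal/mol, a barrier's own median move is 0.7 kcal/mol: more, but not twice as much; what is counted is what the change of the kind of energy does to a pair's gap, not the error of the harmonic treatment. With 0.7 kcal/mol, the move of this pair's gap lies within the allowance of 0.7 kcal/mol; the carbamoyl member has the lower barrier in electronic energy; in free energy the two are too close to call.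

How often such an estimate holds was counted on some computed cases of the class; for further cases it may hold less often.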